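`[CuH:1]<-1(<-[C:4]2N(C=CN2c2c(C)cc(C)cc2C)c2c(C)cc(C)cc2C)<-[CH:5](CNc2[nH]nc(c2C(=O)Nc2ccc(OCC)cc2)N)=[CH2:3]1`

C4 stays on Cu1 on both sides of this step. The ring around C4 stays whole, with its aryl groups on the ring nitrogens. The amine chain on C5 stays too, and at its end I still see the aromatic ring with its amino group and the ethoxyphenyl amide. Only the atoms around the metal change partners. Here is the step: `[CuH:1]<-1(<-[C:4]2N(C=CN2c2c(C)cc(C)cc2C)c2c(C)cc(C)cc2C)<-[CH:5](CNc2[nH]nc(c2C(=O)Nc2ccc(OCC)cc2)N)=[CH2:3]1>>[Cu:1](<-[C:4]1N(C=CN1c1c(C)cc(cc1C)C)c1c(cc(C)cc1C)C)[C@@H:5]([CH3:3])CNc1[nH]nc(N)c1C(Nc1ccc(OCC)cc1)=O`.

I read the metal before anything else. An arrow shows a ligand atom that lends electrons to the metal, and arrows from neighbouring carbons stand together for one side-on hold. The ligands of Cu1 at the start include a dimesityl imidazolylidene carbene. H1 also sits on Cu1, and C5 and C3 are held side-on as one alkene. At the end, C5 keeps its bond to Cu1 and C3 has become a methyl group. By the drawing, C3-H1 forms, and Cu1-H1 and Cu1-C3 break. I can name the event now. As drawn, the step is an insertion of an alkene into a copper-hydrogen bond that leaves copper on the inner carbon. I also want to be clear about what I am reading from. Energies and structures are those of OrbMol v2 (a neural network potential); OrbMol v2 aims to copy ωB97M-V/def2-TZVPD, and a small network taught at that level on similar steps corrected both geometries and energies.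

The drawing leaves some things open, and I put them as questions. Which carbon takes the hydrogen? The drawing set the direction of addition, the calculation did not find it, and the direction that puts Cu1 on C3 is not covered here. Does the hydride go to the alkene before it goes anywhere else on the molecule? Whether the hydride would take another group of the molecule first was not examined. Which spin state do I carry along the path? The complex was computed as a singlet throughout.

How does the shape move along the path? I begin with the bond that H1 leaves. Cu1-H1 runs from 1.57 Å in the starting form to 1.60 Å at the top of the barrier. Then I turn to the bond that C3 leaves. In the starting form Cu1-C3 is 2.04 Å, at the top of the barrier 2.01 Å. The alkene carbons come next. In the starting form C5-C3 is 1.38 Å, at the top of the barrier 1.45 Å. I follow H1 to its new partner. At the top of the barrier C3-H1 reads 1.60 Å. One last look at the carbene. Cu1-C4 is 1.90 Å at the top of the barrier. In the final form, Cu1 holds C4 and C5, and H1 sits on the methyl carbon. Bond lengths at the end are not given, as too few were checked.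

What does the climb cost, and where does the step end? Values are gas-phase electronic energy, measured from the starting minimum. I read a climb of 14.9 kcal/mol to the saddle point. The barrier rests on one initial conformer. The step ends 18.6 kcal/mol below its start. What do these energies leave aside? Electronic energies hold no zero-point energy, while a hydrogen moves in this step. What lies outside this step? Only this one step of the cycle was computed.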